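The groups on and next to the reacting atoms can be read straight off the drawing: `CC(C)(N)[c:2]1o[n:3][c:5](C)[cH:9]1>>CC(C)(N)[C:2]12O[N:3]1[C:5](C)=[CH:9]2`. The steps classed with this one are steps that start from one molecule, taken from two public data sets and computed anew; they share one pattern of bonds with it: a carbon-nitrogen bond forms, an aromatic carbon-carbon bond becomes a double bond, an aromatic carbon-carbon bond becomes a single bond, an aromatic carbon-nitrogen bond becomes a single bond, an aromatic carbon-oxygen bond becomes a single bond and an aromatic nitrogen-oxygen bond becomes a single bond. In the steps of one class the same bonds change and the same ones share an atom; the members have at most 10 non-hydrogen atoms.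

The starting molecule is an isoxazole, a five-membered aromatic ring that runs from C2 through the ring oxygen to N3, then on to C5 and C9 and back to C2. C2 is bonded to the ring oxygen, to C9 and to a side-chain carbon. That side-chain carbon bears two methyl groups and an amino group, and it carries no hydrogen. C5 is bonded to N3, to C9 and to a methyl group. C9 lies between C2 and C5 and carries the one hydrogen on the ring. N3 has two neighbours, the ring oxygen and C5, and carries no substituent.

Written with localised bonds, the ring has its double bonds at C2-C9 and C5-N3, with C5-C9 single between them. C2-N3 forms across the ring, joining the two atoms that flank the oxygen. C2-C9 drops to a single bond. C5-N3 drops to a single bond. C5-C9 rises to a double bond.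

The product has two rings that share the new C2-N3 bond: a three-membered ring of C2, the oxygen and N3, and a four-membered ring of C2, N3, C5 and C9. C2 now bears four single bonds, and N3 now bears three. C5 and C9 are the two ends of the one double bond in the product.

Measured from the minimum at the reactant end of the path, the two barriers share one level, B3LYP-D3(BJ)/def2-SVP, which also gave geometries and harmonic frequencies; the gas counts as ideal, 1 atm, 298.15 K; in this class one molecule passes through the saddle point. From electronic to Gibbs free energy a barrier adds three changes: zero-point energy, thermal enthalpy, and entropy times minus the temperature. -3.9 kcal/mol: that is the correction of this step, whose barrier is 95.5 kcal/mol in electronic energy and 91.6 kcal/mol in free energy. -0.7 kcal/mol is the entropy term by itself: translation and nearly all rotation of the single molecule carry through to the saddle point unchanged. 32 steps counted for the class: a median correction of -3.5 kcal/mol, four in five between -4.0 kcal/mol and -2.4 kcal/mol; this step's correction lies inside that range. To estimate a further step of this class, take 3.5 kcal/mol off its electronic barrier and expect to be within 1.1 kcal/mol, as for at least four in five counted steps. On this step the rule predicts 92.0 kcal/mol, the calculation finds 91.6 kcal/mol, 0.4 kcal/mol away, inside the margin.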